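What happens to the atoms in the step `CC(=O)[C:6]#[N+:2][S-:8].CCC[C:3]#[N:1]>>CCC[c:3]1[s:8][n:2][c:6](C(C)=O)[n:1]1`, how high is its barrier in two kinds of calculation, and what is to be allowed for on a next step of its class?

An acetyl group sits on C6 of `CC(=O)[C:6]#[N+:2][S-:8]`, with its carbonyl carbon bonded directly to C6. A propyl chain sits on C3 of `CCC[C:3]#[N:1]`, and N1 at the other end of that molecule carries no substituent. The step drawn here, read from left to right, is a 1,3-dipolar cycloaddition of a nitrile sulfide to a nitrile.

The nitrile sulfide brings three atoms in a row: C6, N2 and S8. N2 bears the formal positive charge and S8 the formal negative charge. C6-N2 is drawn as a triple bond, and S8 is a terminal atom, bonded to N2 alone. The nitrile brings two atoms, C3 and N1, joined by the triple bond N1-C3. Two bonds form between the molecules. C6-N1 joins the acetyl-bearing carbon of the nitrile sulfide to the nitrogen of the nitrile, and S8-C3 joins the sulfur to the propyl-bearing carbon. C6-N2 and N1-C3 are triple in the reactants, and neither is triple in the product. No bond breaks, and the nitrogen-sulfur bond of the nitrile sulfide stays in place.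

The product, `CCC[c:3]1[n:1][c:6](C(C)=O)[n:2][s:8]1`, has one new five-membered ring, made of one sulfur, two nitrogens and two carbons. In that ring C3 bears the propyl chain and C6 bears the acetyl group, N1 stands between these two carbons, and S8 is now bonded to both N2 and C3. The product shows no formal charges.

Gas phase, electronic energies, barriers from the separated molecules; the geometries come from B3LYP-D3(BJ)/def2-SVP. +3.4 kcal/mol: by so much this step's barrier moves from B3LYP-D3(BJ)/def2-SVP, 2.6 kcal/mol, to B3LYP-D3(BJ)/def2-TZVP, 6.0 kcal/mol. Of its class 30 steps are computed alike: for them that move has a median of +3.0 kcal/mol, and eight of ten lie between +2.1 kcal/mol and +3.5 kcal/mol: this step lies inside that span. For a next step of this class computed alike: add the class's median to the barrier at B3LYP-D3(BJ)/def2-SVP and allow for 0.9 kcal/mol: in eight of ten or more of these steps the sum lay that near the barrier at B3LYP-D3(BJ)/def2-TZVP. This step's own sum, 5.6 kcal/mol, misses its barrier at B3LYP-D3(BJ)/def2-TZVP by 0.4 kcal/mol: within the allowance; taken as it is, the barrier at B3LYP-D3(BJ)/def2-SVP misses that at B3LYP-D3(BJ)/def2-TZVP by 3.4 kcal/mol; this step is one of the 30 steps counted.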